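Start with what sits on the reacting atoms. The diene `CC(=O)O/[CH:5]=[CH:1]/[CH:6]=[CH2:7]` has an acetate group on C5, attached through its oxygen, and a plain methylene end at C7. The thioketone `C[C:2](c1ccco1)=[S:8]` carries a methyl group and a furan ring on C2, and S8 is joined to C2 by a double bond. The whole step is drawn as `CC(=O)O/[CH:5]=[CH:1]/[CH:6]=[CH2:7].C[C:2](c1ccco1)=[S:8]>>CC(=O)O[C@@H:5]1[CH:1]=[CH:6][CH2:7][S:8][C@:2]1(C)c1ccco1`. The step drawn here, read from left to right, is a hetero-Diels-Alder reaction of a diene with a thiocarbonyl compound.

Reading the drawing, C5-C2 and C7-S8 are the two new bonds. C2-S8 drops to a single bond, C5-C1 drops to a single bond, C6-C7 drops to a single bond, and C1-C6 rises to a double bond. The product is a six-membered ring holding sulfur, with the acetate on C5 and with the methyl group and furan ring on C2. At the saddle point the reacting atoms form a ring of six atoms, and the shape is endo. The saddle point and the minima on both sides were optimised at B3LYP-D3(BJ)/def2-SVP; every other level here is a single point on those structures. How high is the barrier for a chemist planning this step? How far does that number differ from one level to the next, and what of the reaction energy?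

For what comes next, the level is B3LYP-D3(BJ)/def2-SVP in the gas phase, the energies are given in electronic energy and a barrier is counted from the separated molecules, unless something else is named. The step has a barrier that comes to 7.0 kcal/mol in electronic energy above the separated molecules at B3LYP-D3(BJ)/def2-SVP in the gas phase. Keep the basis set and swap the functional, and the calculation has a barrier that comes to 5.3 kcal/mol in electronic energy above the separated molecules at PBE0-D3(BJ)/def2-SVP//B3LYP-D3(BJ)/def2-SVP in the gas phase. That same functional with the other basis set brings a barrier that comes to 9.9 kcal/mol in electronic energy above the separated molecules at PBE0-D3(BJ)/def2-TZVP//B3LYP-D3(BJ)/def2-SVP in the gas phase. A third functional, on that same basis set, brings a barrier that comes to 14.1 kcal/mol in electronic energy above the separated molecules at M06-2X/def2-TZVP//B3LYP-D3(BJ)/def2-SVP in the gas phase.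

Now the two ends of the path. The step as drawn has a reaction energy that comes to -29.9 kcal/mol in electronic energy between the separate, relaxed molecules of the two sides at B3LYP-D3(BJ)/def2-SVP in the gas phase. Beside it stands a reaction energy that comes to -38.7 kcal/mol in electronic energy between the separate, relaxed molecules of the two sides at PBE0-D3(BJ)/def2-SVP//B3LYP-D3(BJ)/def2-SVP in the gas phase. Next comes a reaction energy that comes to -34.1 kcal/mol in electronic energy between the separate, relaxed molecules of the two sides at PBE0-D3(BJ)/def2-TZVP//B3LYP-D3(BJ)/def2-SVP in the gas phase. The list closes with a reaction energy that comes to -32.1 kcal/mol in electronic energy between the separate, relaxed molecules of the two sides at M06-2X/def2-TZVP//B3LYP-D3(BJ)/def2-SVP in the gas phase.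

Now each barrier against the geometry's own level, in the same order. For the swapped functional, from B3LYP-D3(BJ)/def2-SVP to PBE0-D3(BJ)/def2-SVP//B3LYP-D3(BJ)/def2-SVP the barrier, counted from the separated molecules, falls by 1.7 kcal/mol; both barriers are in electronic energy in the gas phase. With the other basis set on that functional, from B3LYP-D3(BJ)/def2-SVP to PBE0-D3(BJ)/def2-TZVP//B3LYP-D3(BJ)/def2-SVP the barrier, counted from the separated molecules, rises by 2.9 kcal/mol; both barriers are in electronic energy in the gas phase. For the third functional, from B3LYP-D3(BJ)/def2-SVP to M06-2X/def2-TZVP//B3LYP-D3(BJ)/def2-SVP the barrier, counted from the separated molecules, rises by 7.1 kcal/mol; both barriers are in electronic energy in the gas phase.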